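Let us start with the labelled step on the board and read the groups off it: `C[C:3]#[N+:9][CH-:4]/[C:10](C)=[C:6](/c1c(F)c(F)c(F)c(F)c1F)[CH3:7]>>C/[CH:3]=[N:9]/[CH:4]=[C:10](/C)[C:6](c1c(F)c(F)c(F)c(F)c1F)=[CH2:7]`. On the left, C3 carries a methyl group and is drawn with a triple bond to N9, which holds the positive charge. N9 is joined to C4, a carbon with one hydrogen and the negative charge. C4 is joined to C10, which carries the second methyl group and is drawn with a double bond to C6. C6 carries the pentafluorophenyl ring and also C7, the third methyl group, and H7 is one of the hydrogens of C7. The step drawn here, read from left to right, is a [1,6] shift of hydrogen from a methyl group, cis to the dipole on the far carbon of the vinyl group, to the nitrile carbon of a C-vinyl nitrile ylide, giving a 2-azatriene. So H7-C7 breaks and H7-C3 forms. In the drawn product, C7-C6 rises to a double bond, C6-C10 drops to a single bond, C10-C4 rises to a double bond and C3-N9 drops to a double bond.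

One saddle point separates these two structures, and we want its height. What is the number, and from where do we count it? How far does it move when we keep the structures and change the level of theory? And what does a continuum around the molecule do to it?

We need a convention before any energy goes on the board: unless something else is named, an energy here is an electronic energy at ωB97M-V/def2-TZVP on geometries from B3LYP-D3(BJ)/def2-SVP in the gas phase and a barrier is counted from the reactant at its lowest located minimum. For the shift of H7, the calculation gives a 14.7 kcal/mol barrier in electronic energy above the reactant at its lowest located minimum at ωB97M-V/def2-TZVP//B3LYP-D3(BJ)/def2-SVP in the gas phase. The minimum at the reactant end of the path is a starting point of its own. Counted from it, the same saddle point carries a 13.1 kcal/mol barrier in electronic energy above the minimum at the reactant end of the path at ωB97M-V/def2-TZVP//B3LYP-D3(BJ)/def2-SVP in the gas phase.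

Now we turn to the level of theory. Keeping the structures of the saddle point and of the minima on both sides as B3LYP-D3(BJ)/def2-SVP gave them, the barrier in electronic energy above the reactant at its lowest located minimum in the gas phase is 12.4 kcal/mol at B3LYP-D3(BJ)/def2-SVP, 14.0 kcal/mol at B3LYP/6-31G(d), 16.2 kcal/mol at M06-2X/def2-TZVP, 10.8 kcal/mol at PBE0-D3(BJ)/def2-SVP and 14.7 kcal/mol at ωB97M-V/def2-TZVP. We take the level of the geometries as our reference line. Set against B3LYP-D3(BJ)/def2-SVP, B3LYP/6-31G(d)//B3LYP-D3(BJ)/def2-SVP raises the barrier, counted from the reactant at its lowest located minimum, by 1.6 kcal/mol; both barriers are in electronic energy in the gas phase. Next, set against B3LYP-D3(BJ)/def2-SVP, M06-2X/def2-TZVP//B3LYP-D3(BJ)/def2-SVP raises the barrier, counted from the reactant at its lowest located minimum, by 3.8 kcal/mol; both barriers are in electronic energy in the gas phase. The remaining comparison runs the other way: set against B3LYP-D3(BJ)/def2-SVP, PBE0-D3(BJ)/def2-SVP//B3LYP-D3(BJ)/def2-SVP lowers the barrier, counted from the reactant at its lowest located minimum, by 1.6 kcal/mol; both barriers are in electronic energy in the gas phase.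

Then the surroundings, with two solvents on the board and two continuum models for each. At B3LYP-D3(BJ)/def2-SVP, in electronic energy, a conductor-like polarizable continuum model of toluene in place of the gas phase moves the barrier, counted from the reactant at its lowest located minimum, by 0.5 kcal/mol: the two values count as about the same. In the second model of that solvent, at B3LYP-D3(BJ)/def2-SVP, in electronic energy, the SMD (solvation model based on density) continuum model of toluene in place of the gas phase raises the barrier, counted from the reactant at its lowest located minimum, by 1.2 kcal/mol. We move on to the other solvent, where at B3LYP-D3(BJ)/def2-SVP, in electronic energy, a conductor-like polarizable continuum model of acetonitrile in place of the gas phase moves the barrier, counted from the reactant at its lowest located minimum, by 0.8 kcal/mol: the two values count as about the same. Its second model completes the set: at B3LYP-D3(BJ)/def2-SVP, in electronic energy, the SMD (solvation model based on density) continuum model of acetonitrile in place of the gas phase raises the barrier, counted from the reactant at its lowest located minimum, by 1.4 kcal/mol.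

Where does the step lead? The step has a reaction energy of -16.0 kcal/mol in electronic energy between the minima at the two ends of the path at B3LYP-D3(BJ)/def2-SVP in the gas phase. It also has a reaction energy of -22.4 kcal/mol in electronic energy between the minima at the two ends of the path at ωB97M-V/def2-TZVP//B3LYP-D3(BJ)/def2-SVP in the gas phase.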